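Which bonds have to be made and broken in this step, `COC(=O)OC(C)(C)[C:5]#[CH:6].C1CO[BH:1]O1>>COC(=O)OC(C)(C)[C:5](=[CH2:6])[B:1]1OCCO1`?

C5-B1 and C6-H1 have to be made, and B1-H1 has to be broken. As drawn, from left to right, this step is a hydroboration of an alkyne by a free monomeric borane, boron and hydrogen adding to one side over four centres. Let us take the left side one molecule at a time. The alkyne is `[CH:6]#[C:5]C(C)(C)OC(=O)OC`. Its triple bond joins C5 and C6 at the end of the chain. C6 carries one hydrogen, and C5 carries a carbon that bears two methyl groups and an oxygen. That oxygen belongs to a methyl carbonate group, whose central carbon also has a double bond to a further oxygen and a single bond to a methoxy oxygen.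

The borane is `[BH:1]1OCCO1`. Its ring has five members: one boron, two oxygens and two carbons. Each oxygen is bonded to the boron and to one carbon, and the two carbons are bonded to each other. B1 has three neighbours, the two ring oxygens and H1, and carries no formal charge.

The right side is a single molecule, `[CH2:6]=[C:5]([B:1]1OCCO1)C(C)(C)OC(=O)OC`. H1 passes from B1 to C6, the terminal carbon, which now carries two hydrogens as a methylene end. B1 stands on C5, the inner carbon of the former alkyne. C5 has three neighbours in the product: C6, B1 and the carbon with the two methyl groups. C5-C6 is drawn triple on the left and double on the right.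

The two levels differ in how the energy is computed, not in the structures: the geometries are those of B3LYP-D3(BJ)/def2-SVP; by reaction energy is meant the difference between the separate, relaxed molecules of the two sides; the comparison is of electronic energies in the gas phase. From B3LYP-D3(BJ)/def2-SVP to B3LYP-D3(BJ)/def2-TZVP this step's reaction energy goes from -55.2 kcal/mol to -48.7 kcal/mol; the shift is +6.5 kcal/mol. Among the 155 steps counted for this class, the shift has a median of +4.6 kcal/mol, eight of ten from +4.1 kcal/mol to +5.4 kcal/mol; this step, one of those counted, lies over that span. As to a further step of the class, add 4.6 kcal/mol to its reaction energy at B3LYP-D3(BJ)/def2-SVP to estimate the one at B3LYP-D3(BJ)/def2-TZVP; 0.8 kcal/mol is the margin, that span's farthest reach from its median; what the margin covers is the shift's spread among the counted steps, not the error of either level. This step by the rule: -55.2 kcal/mol plus 4.6 kcal/mol comes to -50.6 kcal/mol; at B3LYP-D3(BJ)/def2-TZVP the calculation gives -48.7 kcal/mol, a gap of 1.9 kcal/mol, outside the margin; the rule aside, 6.5 kcal/mol separates the value at B3LYP-D3(BJ)/def2-SVP from the value at B3LYP-D3(BJ)/def2-TZVP.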